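`C/[C:9]([CH3:8])=[CH:6]/[CH:1]=[N:3]/c1ccc(Br)cc1`

A para-bromophenyl group sits on N3, and C9, which bears the reacting methyl carbon C8, carries a further methyl group: `C/[C:9]([CH3:8])=[CH:6]/[CH:1]=[N:3]/c1ccc(Br)cc1>>C[C:9](=[CH2:8])/[CH:6]=[CH:1]\[NH:3]c1ccc(Br)cc1`. The reactant is a conjugated imine with a four-atom chain of N3, C1, C6 and C9: N3 is doubly bonded to C1, C1 is singly bonded to C6, and C6 is doubly bonded to C9. C1 and C6 each bear one hydrogen. Across the double bond between C6 and C9, the methyl carbon C8 is drawn cis to C1, and across the double bond between C1 and N3, the aryl group is drawn trans to C6. In the reaction, H8 passes from C8 to N3: the H8-C8 bond breaks and the H8-N3 bond forms. The C8-C9 bond rises to a double bond, the C9-C6 bond drops to a single bond, the C6-C1 bond rises to a double bond and the C1-N3 bond drops to a single bond. In the product, N3 bears the former H8, C8 is a methylene end, and the new double bond between C6 and C1 is drawn with C9 and N3 cis.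

A card (a summary in numbers, counted over reactions of one class) of this reaction's class rests on 38 reactions that we have computed ourselves; each is, as drawn, a [1,5] sigmatropic shift of hydrogen from a methyl group, cis to the imine carbon and facing the lone pair of nitrogen, to the nitrogen of a 1-azadiene, giving a dienamine; without exception they start from an aldimine of 3-methylbut-2-enal with a carbon group on nitrogen or an N-methyl aldimine of a 2-substituted 3-methylbut-2-enal. The setting: electronic energy, ωB97M-V/def2-TZVP//B3LYP-D3(BJ)/def2-SVP, the gas phase; a barrier is measured from the minimum at the reactant end of the path. Eight of ten barriers of the card lie between 28.1 kcal/mol and 29.5 kcal/mol; the median is 28.9 kcal/mol. With each member left out in turn, the median of the others misses its barrier by 0.5 kcal/mol on the mean and comes within two kcal/mol for 100% of them. For this reaction, left out of the count, the card says 28.9 kcal/mol. Computed, this reaction's barrier comes to 29.1 kcal/mol. Among the card's barriers this one lies inside the span that holds eight of ten. The estimate is 0.2 kcal/mol too low; this miss is smaller than the card's mean error, 0.5 kcal/mol. At the saddle point, the card has H8-N3 between 1.31 Å and 1.33 Å in eight of ten reactions and estimates 1.32 Å; calculated: 1.32 Å; the card has H8-C8 between 1.39 Å and 1.41 Å in eight of ten reactions and estimates 1.40 Å; calculated: 1.40 Å.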